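In `c1ccc([N-:6][N+:4]#[CH:9])cc1.CC(=O)[N:5]=[C:8]=[S:1]>>CC(=O)[n:5]1[cH:9][n:4][n:6](-c2ccccc2)[c:8]1=[S:1]`, a phenyl group sits on N6 and an acetyl group sits on N5, while C9 carries one hydrogen and C8 carries the sulfur S1. Partner A is `[CH:9]#[N+:4][N-:6]c1ccccc1`, which bears N4, N6 and C9, and partner B is `CC(=O)[N:5]=[C:8]=[S:1]`, which bears S1, N5 and C8. N4 stands between N6 and C9 in partner A, and N5 and S1 both stand on C8 in partner B. The drawing asks for two new bonds, C9-N5 and N6-C8, and these close a ring through N5, C9, N4, N6 and C8. The product keeps the acetyl group on N5, the phenyl group on N6 and S1 on C8. The step drawn here, read from left to right, is a 1,3-dipolar cycloaddition of a nitrile imine to an isothiocyanate. This way round at the carbon-nitrogen double bond is one of several ways in which these two partners could add: at either double bond of the isothiocyanate group, and either way round at each; calculation alone does not settle which way such partners take in an experiment.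

Several matters stay open at this stage. What does the saddle point between the two sides look like? Does the path pass through an intermediate, or does it run in a single stage? Which partner gives up electrons on the way, and what does each partner pay to take its shape?

At the saddle point, five of the six labelled atoms form a ring, and C8-S1, a bond that changes only in its computed order, lies outside it. The structure has a single imaginary frequency of 346i cm-1. The optimised geometry shows lengths of 2.18 Å for C9-N5 and 2.34 Å for N6-C8 at the transition state. The path ends with C9-N5 measuring 1.39 Å at the product end of the path and N6-C8 measuring 1.38 Å. Bond orders are Wiberg bond orders in the IAO basis and charges are IAO charges, at B3LYP-D3(BJ)/def2-SVP. On that measure, how far has each new bond come? The calculation finds a C9-N5 bond order of 0.23 at the transition state and an N6-C8 bond order of 0.21. On average the two forming bonds stand at 19% of their change in bond order, and C9-N5 and N6-C8 are about equally far along at the transition state. Of the bonds present in partner A, the same structure has an N4-N6 bond order of 1.37 at the transition state and a C9-N4 bond order of 2.17. Where between the two sides does this structure lie? The transition state is early, and the path has a single stage.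

Which partner gives up electrons? Counting the charge on each fragment, partner A has given up 0.13 e of charge at the transition state, and partner B has taken up 0.13 e of charge at the transition state. The frontier orbitals of the separated partners bear on this question too: the gap from the HOMO of partner B to the LUMO of partner A at B3LYP-D3(BJ)/def2-SVP, 6.2 eV, is larger than the gap from the HOMO of partner A to the LUMO of partner B at B3LYP-D3(BJ)/def2-SVP, 4.0 eV.

How high is the barrier? The level is ωB97M-V/def2-TZVP//B3LYP-D3(BJ)/def2-SVP in the gas phase, the energies are given in free energy (low modes after Grimme, 1 atm) and a barrier is counted from the separated molecules, unless something else is named. The computed step has a barrier that comes to 24.3 kcal/mol in free energy (low modes after Grimme, 1 atm) above the separated molecules at ωB97M-V/def2-TZVP//B3LYP-D3(BJ)/def2-SVP in the gas phase. Bending each partner into its shape at the saddle point has a price: the electronic distortion energy of partner B at B3LYP-D3(BJ)/def2-SVP in the gas phase, 8.7 kcal/mol, is smaller than that of partner A, 14.3 kcal/mol. The 14.3 kcal/mol of electronic energy to distort partner A, the 8.7 kcal/mol of electronic energy to distort partner B and the electronic interaction energy of -17.3 kcal/mol between them add up to the barrier of 5.7 kcal/mol in electronic energy above the separated molecules at B3LYP-D3(BJ)/def2-SVP in the gas phase. Where does the step end? The two sides stand apart by a reaction energy that comes to -58.3 kcal/mol in free energy (low modes after Grimme, 1 atm) between the separate, relaxed molecules of the two sides at ωB97M-V/def2-TZVP//B3LYP-D3(BJ)/def2-SVP in the gas phase.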